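Student: How does the reaction `O=[C:7](O)[NH2:1].N[CH:8]=[O:2]>>N[CH:8]([O:2][C:7](=O)O)[NH2:1]` run along its path, and where does its transition state lie?

Tutor: Start with what the drawings show. In `O=[C:7](O)[NH2:1]` the carbon C7 carries a doubly bonded oxygen, a hydroxyl group and the amino nitrogen N1. In `N[CH:8]=[O:2]` the carbon C8 carries one hydrogen, an amino group of its own and the doubly bonded oxygen O2. In the product `N[CH:8]([O:2][C:7](=O)O)[NH2:1]` the nitrogen N1 sits on C8, and O2 bridges C8 and C7. So N1-C8 forms, C7-O2 forms, and C7-N1 breaks. C8-O2 drops to a single bond. The four atoms C7, N1, C8 and O2 make up the ring of four atoms at the transition state.

What would one expect from the structures alone? The forecaster reasoned that the lone pair of N1 is shared with the carbonyl group on C7, so that it should be a poor nucleophile. It reasoned likewise that C8 should be a dulled electrophile, since its own amino group leans into the carbonyl group. With poor angles in the four-membered arrangement added, the forecaster expected a high barrier. On the sequence, the forecaster thought that N1 would begin to bond to C8 ahead of everything else, since this was the only interaction it saw open from the starting complex. Charge would then build up on O2 and N1, and only afterwards would O2 swing over to C7 while C7-N1 stretched and gave way. The forecaster inferred that the transition state should lie past the midpoint, with the new bond from nitrogen to carbon largely made. It also expected a flat region behind that event, a path in two stages over one transition state.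

Now walk the path. Two conventions come beforehand. On the energies, barriers are counted from the complex of the two partners; unless something else is named they are given in electronic energy, in the gas phase, at B3LYP-D3(BJ)/def2-SVP. On the bonds, by bond order is meant the Wiberg bond order in the IAO basis.

Look at the reactant end, at the two distances across the ring and at the bond that N1 still has to C7: at 1% of the stretch of the path in which the bonds change the electronic energy at B3LYP-D3(BJ)/def2-SVP in the gas phase is 22.5 kcal/mol above the complex of the two partners, with N1-C8 at 2.54 Å (bond order 0.02), C7-O2 at 2.43 Å (0.02), C7-N1 at 1.38 Å (1.13).

Next, go to the top of the profile and look at the same three bonds again. There, at 53% of that stretch the energy is 68.9 kcal/mol, with N1-C8 at 1.75 Å (bond order 0.59), C7-O2 at 1.68 Å (0.51), C7-N1 at 1.57 Å (0.75).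

That point is the saddle point, and the calculation gives a barrier in electronic energy above the complex of the two partners at B3LYP-D3(BJ)/def2-SVP in the gas phase that comes to 68.9 kcal/mol. On the same geometries, the second method yields a barrier in electronic energy above the complex of the two partners at ωB97M-V/def2-TZVP//B3LYP-D3(BJ)/def2-SVP in the gas phase that comes to 64.0 kcal/mol.

As for the height, the blind forecast of 45.0 kcal/mol for the barrier in electronic energy above the complex of the two partners at B3LYP-D3(BJ)/def2-SVP in the gas phase came out 23.9 kcal/mol too low.

Now the sequence of the two new bonds. The blind forecast that N1-C8 would change before C7-O2 along the path has the numbers leaning in its favour: the bond orders at the saddle point put N1-C8 ahead, though the lead is not large enough on every measure for a firm call.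

Where along the bond changes does the top sit? The forecast that the transition state would be late does not hold: judged by how far the bond changes have come, the transition state is central.

The forecast that the path would run in two stages does not hold: the path has a single stage.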